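`CC(=O)[CH:3]=[N+:9]=[N-:2].CS(=O)(=O)/[CH:4]=[CH:1]/C`

Student: If a paper quotes one barrier for this cycloaddition, how far does that number differ from one level of theory to another?

Tutor: Begin with the ring in which the bonds change. At the saddle point the reacting atoms C3, N9, N2, C1 and C4 form a ring of five atoms, with the acetyl carbonyl group s-cis to the reacting C3-N9 double bond. Three of them come from `CC(=O)[CH:3]=[N+:9]=[N-:2]`, where C3 carries the acetyl group and N2 is the terminal nitrogen with the formal negative charge. The other two come from `CS(=O)(=O)/[CH:4]=[CH:1]/C`, where C4 carries the methylsulfonyl group and C1 carries a methyl group. Two bonds form: C3-C4 is a new bond between carbons, and N2-C1 is a new bond from nitrogen to carbon. In the same step C3-N9 drops to a single bond, and C4-C1 drops to a single bond. The product is `CC(=O)[C@@H:3]1[N:9]=[N:2][C@H:1](C)[C@H:4]1S(C)(=O)=O`.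

Now to the bookkeeping. The saddle point and the minima on both sides were optimised at B3LYP-D3(BJ)/def2-SVP, and each other level is a single point on those geometries. For the energies, what follows is electronic energy at B3LYP-D3(BJ)/def2-SVP in the gas phase wherever nothing else is named, with each barrier counted from the separated molecules.

What does leaving the geometry's own level do to the barrier? Take the levels that keep the same functional name before the rest. To start, in electronic energy in the gas phase, the change from B3LYP-D3(BJ)/def2-SVP to B3LYP-D3(BJ)/6-31G(d)//B3LYP-D3(BJ)/def2-SVP moves the barrier, counted from the separated molecules, by 1.0 kcal/mol, which counts as about the same. With the triple-zeta set, in electronic energy in the gas phase, the change from B3LYP-D3(BJ)/def2-SVP to B3LYP-D3(BJ)/def2-TZVP//B3LYP-D3(BJ)/def2-SVP raises the barrier, counted from the separated molecules, by 6.9 kcal/mol.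

And with another functional name? For the next pair of levels, in electronic energy in the gas phase, the change from B3LYP-D3(BJ)/def2-SVP to M06-2X/6-31G(d)//B3LYP-D3(BJ)/def2-SVP raises the barrier, counted from the separated molecules, by 3.4 kcal/mol. Beside it, in electronic energy in the gas phase, the change from B3LYP-D3(BJ)/def2-SVP to M06-2X/def2-TZVP//B3LYP-D3(BJ)/def2-SVP raises the barrier, counted from the separated molecules, by 8.9 kcal/mol. For the remaining level, in electronic energy in the gas phase, the change from B3LYP-D3(BJ)/def2-SVP to ωB97X-D/6-311+G(d,p)//B3LYP-D3(BJ)/def2-SVP raises the barrier, counted from the separated molecules, by 7.3 kcal/mol.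

How high are the barriers themselves, in the same order of levels? For this one saddle point, the barrier in electronic energy above the separated molecules in the gas phase, always with the saddle point and the minima on both sides as optimised at B3LYP-D3(BJ)/def2-SVP, comes to 6.4 kcal/mol at B3LYP-D3(BJ)/def2-SVP, 7.4 kcal/mol at B3LYP-D3(BJ)/6-31G(d), 13.3 kcal/mol at B3LYP-D3(BJ)/def2-TZVP, 9.9 kcal/mol at M06-2X/6-31G(d), 15.3 kcal/mol at M06-2X/def2-TZVP and 13.8 kcal/mol at ωB97X-D/6-311+G(d,p).

How does the energy of the ring closure itself come out? The calculation gives a -33.2 kcal/mol reaction energy in electronic energy between the separate, relaxed molecules of the two sides at B3LYP-D3(BJ)/def2-SVP in the gas phase. Next stands a -33.8 kcal/mol reaction energy in electronic energy between the separate, relaxed molecules of the two sides at B3LYP-D3(BJ)/6-31G(d)//B3LYP-D3(BJ)/def2-SVP in the gas phase. Then comes a -24.6 kcal/mol reaction energy in electronic energy between the separate, relaxed molecules of the two sides at B3LYP-D3(BJ)/def2-TZVP//B3LYP-D3(BJ)/def2-SVP in the gas phase. The following level yields a -38.6 kcal/mol reaction energy in electronic energy between the separate, relaxed molecules of the two sides at M06-2X/6-31G(d)//B3LYP-D3(BJ)/def2-SVP in the gas phase. Its partner has a -30.6 kcal/mol reaction energy in electronic energy between the separate, relaxed molecules of the two sides at M06-2X/def2-TZVP//B3LYP-D3(BJ)/def2-SVP in the gas phase. The list closes with a -35.2 kcal/mol reaction energy in electronic energy between the separate, relaxed molecules of the two sides at ωB97X-D/6-311+G(d,p)//B3LYP-D3(BJ)/def2-SVP in the gas phase.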